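Which bonds change in the step `CC(=O)[N-:4][N+:6](C)=[CH2:7].NC(=O)[CH:2]=[CH2:1]>>CC(=O)[N:4]1[N:6](C)[CH2:7][C@H:2](C(N)=O)[CH2:1]1`, and how high is its barrier?

Two bonds have to be made, and two double bonds have to give up their second bond. C7-C2 forms. N4-C1 forms. C7-N6 drops to a single bond, and C2-C1 drops to a single bond. Nothing else in either partner changes its connections.

To see where these bonds lie, read the two reactants atom by atom. The left-hand partner is an azomethine imine. N4 carries an acetyl group and a formal negative charge. N6 carries a methyl group and a formal positive charge; it is joined to N4 by a single bond and to the methylene carbon C7 by a double bond. N4, N6 and C7 thus make a chain of three atoms with N4 and C7 as its ends. The right-hand partner is acrylamide. Its double bond runs from the terminal methylene carbon C1 to C2, and C2 carries the primary amide group.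

Each end of the chain bonds to one end of that double bond: C7 bonds to C2, and N4 bonds to C1. The labels fix this pairing, so the amide-bearing carbon ends up next to C7 and the terminal carbon ends up on N4. The product is a five-membered ring that runs N4, N6, C7, C2, C1 and back to N4. In it, N6 has three single bonds, to N4, to C7 and to its methyl group. N4 also has three, to N6, to C1 and to the acetyl carbon. Both formal charges are gone, and the product is drawn neutral at every atom. C2 now bears four different substituents, namely hydrogen, the amide group, C1 and C7, and the product is drawn with one configuration at that centre. The barrier asked about belongs to one saddle point of this step, the exo one with the acrylamide's carbonyl group s-trans to the reacting double bond beside it.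

Each number in a solvent rests on single points at the gas-phase geometries, in electronic energy at B3LYP-D3(BJ)/def2-SVP, and is set against the gas phase; the barrier is counted from the complex of the two partners; up to 0.5 kcal/mol counts as about the same.

The exo saddle point with the acrylamide's carbonyl group s-trans has a barrier of 11.6 kcal/mol in the gas phase.

The conductor-like model raises the barrier by 1.1 kcal/mol in acetonitrile and raises it by 0.6 kcal/mol in toluene.

SMD raises the barrier by 0.9 kcal/mol in acetonitrile and raises it by 0.4 kcal/mol in toluene: the second counts as about the same as in the gas phase.

The conductor-like model and SMD lie within 0.5 kcal/mol of each other in the barrier, for each solvent.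

By charge is meant the IAO charge.

The labelled atoms are N4, N6 and C7 of the azomethine imine and C1 and C2 of the acrylamide; at them C7-C2 forms, N4-C1 forms, C7-N6 drops to a single bond and C2-C1 drops to a single bond.

The labelled atoms bear 0.19 e less charge, whatever its sign, at the transition state than at the reactant end of the path.

In every 100 steps computed alike whose labelled atoms bear over 0.10 e less charge, signs aside, at the transition state, acetonitrile in the conductor-like model lowers the barrier in 31, raises it in 33 and leaves it about the same in 36: this step belongs to the 33 with the higher barrier; in SMD acetonitrile raises this step's barrier.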